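How high is the barrier of the step below, and what are the lengths of the changing bonds at its transition state?

The step is drawn as `c1cc(C2C[C@@H:5](Sc3c(cccc3)N=2)c2ccncc2)cc(O)c1.O=C1[N:7](C(=O)c2ccccc12)[O:8]>>c1(C2C[C:5](Sc3ccccc3N=2)c2ccncc2)cc(ccc1)O.C1([N:7]([OH:8])C(=O)c2ccccc12)=O`. The substrate holds a seven-membered ring with one sulfur and one nitrogen atom, and that ring is fused to a benzene ring. A ring carbon double-bonded to the nitrogen carries a hydroxyphenyl group. On the left, C5 is bonded to the ring sulfur, to a pyridine ring, to a ring methylene group and to H5. The phthalimide oxyl has its unpaired electron on O8, which is bonded to N7. On the right, C5 is a carbon radical and the former H5 sits on O8. C5-H5 breaks and H5-O8 forms. The reaction is a hydrogen atom transfer to the phthalimide N-oxyl radical.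

The forecaster was given the drawings, the changing bonds, the method and what was asked, and no number. From the structures, C5-H5 should be clearly weaker than in a simple benzylic position. The forecaster argued that the pyridine ring could delocalise the spin and that the sulfur lone pair would stabilise an adjacent radical. The forecaster expected the new oxygen-hydrogen bond to be fairly strong. The electrophilic oxyl oxygen should favour attack next to sulfur, but the pyridine ring would offset this somewhat. The forecaster judged that the flexible ring might align the breaking bond imperfectly with the sulfur lone pair and the pyridine pi system. The forecaster expected an intrinsic barrier from the reorganisation in a transfer between carbon and oxygen. The forecaster concluded with one number for the barrier. For the geometry, the forecaster pictured C5-H5 stretched from its normal length and H5-O8 longer than a finished oxygen-hydrogen bond.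

Now to the calculation. Energies and structures were taken from OrbMol v2 (a neural network potential). The potential imitates ωB97M-V with def2-TZVPD. A small network trained on related steps at the potential's target DFT level corrected each electronic energy. Throughout, values are gas-phase electronic energy, counted from the two partners' complex.

This step has a 16.5 kcal/mol barrier. The blind forecast of 10.0 kcal/mol for the barrier turned out 6.5 kcal/mol too low. For the step as a whole, the computation finds a reaction energy of -0.4 kcal/mol from one end of the path to the other, the products lying together as one complex. Only one starting conformer and arrangement of the partners was followed.

Next comes the geometry. The oxyl partner has N7-O8 of length 1.25 Å in the path's first minimum, N7-O8 measuring 1.32 Å in the transition structure and N7-O8 measuring 1.37 Å at the end of the path. On the carbon side, the reactant has C5-H5 of length 1.09 Å at the start of the path, and the saddle point shows a C5-H5 distance of 1.30 Å in the transition state. The guess of 1.27 Å for C5-H5 lay 0.03 Å too short. On the oxygen side, the product has H5-O8 measuring 0.97 Å at the product end, and the saddle point shows H5-O8 measuring 1.25 Å at the transition state. The guess of 1.24 Å for H5-O8 proved 0.01 Å too short. Zero-point energy is not part of the electronic energies, while a hydrogen moves in this step.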